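`C[C:1]#[N+:7][CH2-:5].C[C:2]#[C:8]c1ccccc1Cl>>C[C:1]1=[N:7][CH2:5][C:8](c2ccccc2Cl)=[C:2]1C`

`[CH:1]#[N+:7][CH2-:5].C[C:2]#[C:8]c1ccccc1Cl>>C[C:2]1=[C:8](c2ccccc2Cl)[CH2:5][N:7]=[CH:1]1`

The pair shown is made of two reactions of a single class: from left to right as drawn, a 1,3-dipolar cycloaddition of a nitrile ylide to an alkyne each time.

The methyl member and the hydrogen member share their alkyne, `C[C:2]#[C:8]c1ccccc1Cl`: C2 carries a methyl group, C8 carries an ortho-chlorophenyl ring, and the triple bond C2-C8 joins the two carbons. The second molecule on each left-hand side is a nitrile ylide, `[CH2-:5][N+:7]#[C:1]C` in the methyl member and `[CH:1]#[N+:7][CH2-:5]` in the hydrogen member. Its atoms C1, N7 and C5 form an open chain, with a formal positive charge on N7 and a formal negative charge on the methylene carbon C5. The right-hand side of each reaction is a single molecule with a five-membered ring, `C[C:1]1=[N:7][CH2:5][C:8](c2ccccc2Cl)=[C:2]1C` for the methyl member and `C[C:2]1=[C:8](c2ccccc2Cl)[CH2:5][N:7]=[CH:1]1` for the hydrogen member. The ring runs through C1, N7, C5, C8 and C2. It holds two bonds that the left-hand side lacks: C1-C2 and C5-C8. No bond of the left-hand side is gone, but C2-C8 is a double bond on the right-hand side, as is the carbon-nitrogen triple bond of the ylide, and the formal charges have disappeared. The one group that is changed stands on C1: a methyl group in the methyl member, a hydrogen atom in the hydrogen member. On the left-hand side it sits on the ylide carbon at the end of the triple bond, and on the right-hand side on the ring carbon between N7 and C2. On both sides it stands directly on an atom whose bonds change.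

One definition serves both members: right-hand side less left-hand side, taken between the separate, relaxed molecules of the two sides; reactants and products keep their gas-phase structures, and the solvent model is applied to these in a single-point calculation; two reaction energies within 1.0 kcal/mol of each other are too close to call; otherwise the more negative one is named as the lower; what is compared throughout is the electronic reaction energy at B3LYP-D3(BJ)/def2-SVP. The methyl member has a reaction energy of -90.6 kcal/mol in the gas phase, the hydrogen member one of -89.3 kcal/mol, so that the methyl member lies 1.3 kcal/mol lower. In a conductor-like polarizable continuum model of toluene, -90.3 kcal/mol is computed as the reaction energy of the methyl member, -88.7 kcal/mol as that of the hydrogen member: the methyl member is lower in reaction energy by 1.6 kcal/mol. The hydrogen member's reaction energy less the methyl member's equals the energy of an exchange on paper, in which the hydrogen member's reaction runs forwards and the methyl member's backwards. From the gas phase to the conductor-like model of toluene, +0.3 kcal/mol is the shift of the methyl member's reaction energy and +0.6 kcal/mol that of the hydrogen member's; the difference reads +1.3 kcal/mol in the gas phase and +1.6 kcal/mol in the conductor-like model of toluene and so changes by 0.3 kcal/mol. From 187 reactions of this class 175 pairs were formed and counted: the median sizes are 0.6 kcal/mol for the shift of a reaction energy and 0.2 kcal/mol for the change of a difference; in eight pairs out of ten the change stays at 0.3 kcal/mol or less; ranking is possible in the gas phase for 99 pairs: in the conductor-like model of toluene the ranking comes out the same in 93, opposite in none, too close to call in 6; this pair was itself counted. For one more pair from the class, no correction is applied: the difference in the gas phase is taken over in the conductor-like model of toluene, and eight times out of ten that misses by 0.3 kcal/mol or less; the lower member stays the lower in 93 of 99 pairs that can be ranked; one reaction energy alone shifts by 0.6 kcal/mol in the median, at least double the 0.2 kcal/mol of a difference; what is measured is the change of medium, not the error of the continuum model. Held against that rule, this pair's difference changes by 0.3 kcal/mol, within the rule's 0.3 kcal/mol; the methyl member stays the lower member, in the gas phase and in the conductor-like model of toluene.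

How often such an estimate holds was counted on some computed cases of the class; for further cases it may hold less often.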